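`F[B-:2](F)([CH2:7][CH:9]=[CH2:6])[N+:8](Cc1ccco1)=[CH2:4]`

On the boron atom B2 of the reaction as drawn sit two fluorines and an allyl group, and on the neighbouring nitrogen N8 sits a methylene group that carries a furan ring: `F[B-:2](F)([CH2:7][CH:9]=[CH2:6])[N+:8](Cc1ccco1)=[CH2:4]>>F[B:2](F)[N:8](Cc1ccco1)[CH2:4][CH2:6][CH:9]=[CH2:7]`. The step drawn here, read from left to right, is a transfer of the allyl group from boron to the imine carbon within the adduct of an allylborane with an imine, over a ring of six, giving an aminoborane.

The reactant, `[CH2:6]=[CH:9][CH2:7][B-:2](F)(F)[N+:8](=[CH2:4])Cc1ccco1`, is a single molecule with formal charges on two adjacent atoms: a minus on the four-coordinate boron B2 and a plus on the iminium nitrogen N8. The allyl group is bound to boron through its methylene carbon C7. Its other end is the terminal methylene carbon C6, joined by a double bond to the methine carbon C9. Neither C6 nor C7 bears any substituent beyond those chain bonds and hydrogen. N8 is joined by a double bond to C4, an unsubstituted methylene carbon. The product, `[CH2:7]=[CH:9][CH2:6][CH2:4][N:8](Cc1ccco1)[B:2](F)F`, is a single molecule with no formal charges. Its boron B2 is three-coordinate, and its nitrogen N8 bears a four-carbon chain that ends in a terminal alkene. The new bond on the product side is C6-C4, between the two methylene carbons, and the bond that is gone is C7-B2. C9-C7 rises to a double bond, C6-C9 drops to a single bond, and N8-C4 drops to a single bond.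

The class is one in which one molecule becomes another; for both reaction energies the reactant side's energy is taken off the product side's: a difference between the reactant and the product, each at its lowest located minimum; energies, geometries and harmonic frequencies alike come from B3LYP-D3(BJ)/def2-SVP, gas phase. This step's reaction energy is -25.4 kcal/mol in electronic energy and -23.3 kcal/mol with zero-point energy: a correction of +2.1 kcal/mol. Zero-point energy is what vibrations hold even at absolute zero; no molecule is gained or lost here, so the correction reflects stiffer or softer vibrations, not more or fewer of them. Over 14,077 computed steps of every class in which one molecule becomes another (up to 26 non-hydrogen atoms), the corrections centre on a median of 0.0 kcal/mol, with four in five between -0.9 kcal/mol and +1.8 kcal/mol; without a class to go by, the estimate is the electronic reaction energy itself, give or take 1.8 kcal/mol. Set apart as this class, 42 counted steps show a median correction of +1.8 kcal/mol, with +1.4 kcal/mol to +2.2 kcal/mol for four in five; the step told here stands inside that range. To estimate the reaction energy with zero-point energy of a further step of this class, add 1.8 kcal/mol to its electronic reaction energy and allow 0.4 kcal/mol, as far as that range reaches from the median; the two margins come from how far the corrections scatter; the error of the level itself is in neither. Worked on this step, the rule by the count of molecules keeps -25.4 kcal/mol; computed: -23.3 kcal/mol; 2.1 kcal/mol apart, outside the count's margin of 1.8 kcal/mol. The class's rule yields -25.4 kcal/mol plus 1.8 kcal/mol, that is -23.6 kcal/mol, and leaves 0.3 kcal/mol to the computed -23.3 kcal/mol: inside the class's margin of 0.4 kcal/mol; here the class's rule comes nearer.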